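Which way round does this alkyne add to this nitrone, and what barrier does each orientation have?

Let us begin with what the drawings show. The nitrone is `COC(=O)C[N+:2](=[CH2:7])[O-:3]`. Its three reacting atoms are C7, N2 and O3 in a row. C7 is a bare methylene end, double-bonded to N2, and it carries no substituent at all. N2 bears the positive charge, and O3 bears the negative charge. The one group on the nitrone stands on N2: a methylene that leads to a methyl ester group. That group takes no part in any bond change as drawn.

The alkyne is `COC(OC)[C:6]#[CH:9]`. C9 is the terminal carbon and carries a hydrogen. C6 is the internal carbon and carries the acetal carbon with its two methoxy groups. The two ends of the triple bond differ, and the two ends of the nitrone differ as well, which leaves two ways to line them up. Either way a five-membered ring closes.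

The substituted carbon at oxygen path runs as `COC(=O)C[N+:2](=[CH2:7])[O-:3].COC(OC)[C:6]#[CH:9]>>COC(=O)C[N:2]1[CH2:7][CH:9]=[C:6](C(OC)OC)[O:3]1`. Here C7-C9 forms and O3-C6 forms, and the acetal ends up on the ring carbon bonded to O3. The substituted carbon at carbon path runs as `COC(=O)C[N+:2](=[CH2:7])[O-:3].COC(OC)[C:6]#[CH:9]>>COC(=O)C[N:2]1[CH2:7][C:6](C(OC)OC)=[CH:9][O:3]1`. Here C7-C6 forms and O3-C9 forms, and the acetal ends up on the ring carbon bonded to C7. On both paths C7-N2 drops to a single bond, and the triple bond between C6 and C9 becomes a double bond.

From the structures alone, the forecaster reasoned that O3 would bond best to the alkyne carbon that tolerates developing positive character, and that this would be C6. The forecaster argued that the acetal group should stay away from the carbon-carbon bond being made. It thought that the acetal on the carbon attached to oxygen would give a cyclic enol ether, and that this stabilization would already be felt at the transition state. The forecaster expected that the substituted carbon at oxygen path would have the lower barrier.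

What follows is electronic energy at ωB97M-V/def2-TZVP on geometries from B3LYP-D3(BJ)/def2-SVP in the gas phase, with each barrier counted from the separated molecules, wherever nothing else is named. For the two barriers, the blind forecast that the substituted carbon at oxygen path would have the lower barrier does not hold: the barrier in electronic energy above the separated molecules at ωB97M-V/def2-TZVP//B3LYP-D3(BJ)/def2-SVP in the gas phase on the substituted carbon at carbon path, 7.9 kcal/mol, and that on the substituted carbon at oxygen path, 8.6 kcal/mol, are about the same. Put as a single gap, the barrier in electronic energy above the separated molecules at ωB97M-V/def2-TZVP//B3LYP-D3(BJ)/def2-SVP in the gas phase of the substituted carbon at oxygen path and that of the substituted carbon at carbon path lie 0.7 kcal/mol apart, which counts as about the same. The substituted carbon at carbon path and the substituted carbon at oxygen path lie too close to name a winner.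

Now we can look inside the two transition states, where the reacting atoms form a ring of five atoms on each path. We will follow the forming bonds through their bond orders, and by bond order is meant the Wiberg bond order in the IAO basis, at B3LYP-D3(BJ)/def2-SVP. How far has each path come at that point? The transition state is early in both paths.

Take the forming bonds one path at a time: C7-C9 stands at 34% of its change in bond order at the transition state of the substituted carbon at oxygen path, and O3-C6 stands at 26% of its change in bond order. Across the fork, C7-C6 stands at 32% of its change in bond order at the transition state of the substituted carbon at carbon path, and O3-C9 stands at 28% of its change in bond order. At the transition state of the substituted carbon at carbon path, C7-C6 and O3-C9 are about equally far along.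

Now set the two transition states side by side: the mean share of their change in bond order that the two forming bonds have made at the transition state of the substituted carbon at carbon path, 30%, and that at the transition state of the substituted carbon at oxygen path, 30%, are about the same. The balance between the two forming bonds is the next question, and here the synchronicity at the transition state of the substituted carbon at oxygen path, 0.87, is smaller than that at the transition state of the substituted carbon at carbon path, 0.93.

Turning to the two ring products, the reaction energy in electronic energy between the separate, relaxed molecules of the two sides at ωB97M-V/def2-TZVP//B3LYP-D3(BJ)/def2-SVP in the gas phase on the substituted carbon at carbon path, -57.7 kcal/mol, is lower than that on the substituted carbon at oxygen path, -55.4 kcal/mol. One more pair of barriers remains: the barrier in electronic energy above the separated molecules at B3LYP-D3(BJ)/def2-SVP in the gas phase on the substituted carbon at carbon path, 1.7 kcal/mol, and that on the substituted carbon at oxygen path, 2.3 kcal/mol, are about the same.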